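Start with the azide, `CS(=O)(=O)[N:8]=[N+:7]=[N-:9]`. A methylsulfonyl group sits on N8, N7 stands in the middle of the chain, and N9 is the bare terminal nitrogen with nothing attached to it. The other molecule is the alkyne `C[C:4]#[CH:2]`, where C4 carries a methyl group and C2 carries a hydrogen. Both molecules have two different ends, so they can meet in two ways.

The substituted carbon at substituted nitrogen path is this one: `CS(=O)(=O)[N:8]=[N+:7]=[N-:9].C[C:4]#[CH:2]>>CS(=O)(=O)[n:8]1[n:7][n:9][cH:2][c:4]1C`. Here N8-C4 forms and N9-C2 forms, giving `C[c:4]1[cH:2][n:9][n:7][n:8]1S(C)(=O)=O`. The substituted carbon at terminal nitrogen path swaps the pairing: N8-C2 forms and N9-C4 forms, giving `C[c:4]1[cH:2][n:8](S(C)(=O)=O)[n:7][n:9]1`. Each path makes two new bonds and closes a ring of five atoms. What differs is where the methyl group lands relative to the sulfonyl group. On one product the two groups stand on neighbouring ring atoms, and on the other C2 stands between them. Anyone planning this reaction wants to know how high the barrier is on each path.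

The forecaster reasoned that the sulfonyl group would pull electron density out of the azide and, mistakenly, that it would put the largest lobe of the azide's empty orbital on N8, when in fact that orbital is larger on the terminal nitrogen, N9. The forecaster reasoned that the methyl group would push electron density into the triple bond and would put the larger lobe of the filled orbital on C2. On the mistaken premise about the azide, matching the large lobes would pair N8 with C2 and N9 with C4. From the same premise, the forecaster argued that the other pairing would set a large lobe against a small one and would give poorer overlap. The forecaster judged that the methyl group on C4 would get in the way of the sulfonyl group on N8 in the path that sets them side by side. The forecaster expected that the substituted carbon at terminal nitrogen path would have the lower barrier and guessed a size for the gap.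

The setting, unless another is named: electronic energy, ωB97M-V/def2-TZVP//B3LYP-D3(BJ)/def2-SVP, the gas phase, with a barrier measured from the separated molecules. Now the ordering of the two barriers: the blind forecast that the substituted carbon at terminal nitrogen path would have the lower barrier does not hold: the barrier in electronic energy above the separated molecules at ωB97M-V/def2-TZVP//B3LYP-D3(BJ)/def2-SVP in the gas phase on the substituted carbon at substituted nitrogen path, 19.1 kcal/mol, is lower than that on the substituted carbon at terminal nitrogen path, 20.4 kcal/mol. As for the size of the gap, the blind forecast of 2.5 kcal/mol for the gap by which the substituted carbon at terminal nitrogen path would lie below the other, both barriers taken in electronic energy above the separated molecules at ωB97M-V/def2-TZVP//B3LYP-D3(BJ)/def2-SVP in the gas phase, came out 3.8 kcal/mol too large. The substituted carbon at substituted nitrogen path is favoured over the substituted carbon at terminal nitrogen path, of the paths computed: the barrier in electronic energy above the separated molecules at ωB97M-V/def2-TZVP//B3LYP-D3(BJ)/def2-SVP in the gas phase of the substituted carbon at terminal nitrogen path lies 1.3 kcal/mol above that of the substituted carbon at substituted nitrogen path.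

Looking at the two ring products themselves, the reaction energy in electronic energy between the separate, relaxed molecules of the two sides at ωB97M-V/def2-TZVP//B3LYP-D3(BJ)/def2-SVP in the gas phase on the substituted carbon at substituted nitrogen path, -65.4 kcal/mol, and that on the substituted carbon at terminal nitrogen path, -65.7 kcal/mol, are about the same.

Next come the structures at the top of each barrier, where the two new bonds are still being made. The bond orders are of Wiberg's kind, in the IAO basis and the charges are IAO charges, at B3LYP-D3(BJ)/def2-SVP. The transition state is early in both paths. Take the new bonds one path at a time. In the ring that is closing on the path drawn out in full, N9-C2 at the transition state of the substituted carbon at substituted nitrogen path, 2.09 Å, is shorter than N8-C4, 2.29 Å. On the other path, N8-C2 at the transition state of the substituted carbon at terminal nitrogen path, 2.18 Å, and N9-C4, 2.19 Å, are about the same. Measured by bond progress, N9-C4 and N8-C2 are about equally far along at the transition state of the substituted carbon at terminal nitrogen path.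

Charges give a second way to set the two saddle points side by side. At the nitrogen that bears the sulfonyl group, the charge on N8 at the transition state of the substituted carbon at substituted nitrogen path, -0.49 e, is more negative than that at the transition state of the substituted carbon at terminal nitrogen path, -0.46 e. At the bare end of the azide, the charge on N9 at the transition state of the substituted carbon at substituted nitrogen path, -0.10 e, and that at the transition state of the substituted carbon at terminal nitrogen path, -0.11 e, are about the same. On the alkyne carbons the calculation has C4 with a charge of 0.05 e at the transition state of the substituted carbon at substituted nitrogen path and C2 with a charge of -0.23 e. Their counterparts on the other path are C4 with a charge of -0.02 e at the transition state of the substituted carbon at terminal nitrogen path and C2 with a charge of -0.18 e.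

The same two barriers can also be read at the level that supplied the geometries: the barrier in electronic energy above the separated molecules at B3LYP-D3(BJ)/def2-SVP in the gas phase on the substituted carbon at terminal nitrogen path, 14.6 kcal/mol, is higher than that on the substituted carbon at substituted nitrogen path, 12.7 kcal/mol.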